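`C[C:2](=[S:9])[O:4][c:3]1cccc(-c2ccc(F)cc2)c1`

How does the aryl ring get from oxygen across to sulfur in this molecule, and what does the crossing cost?

Good question, and the place to begin is with the bonds that have to be made and broken: C3-S9 forms and C3-O4 breaks, in the reaction `C[C:2](=[S:9])[O:4][c:3]1cccc(-c2ccc(F)cc2)c1>>C[C:2]([S:9][c:3]1cccc(-c2ccc(F)cc2)c1)=[O:4]`. As drawn, from left to right, this step is a 1,3 shift of an aryl group from oxygen to sulfur in O-aryl thiono compounds.

Let us read the two sides slowly, atom by atom. On the left, C3 is a carbon of a benzene ring and is bonded to O4. O4 is bonded to C2, and C2 carries a methyl group and a double bond to S9. The same ring also bears a second benzene ring, which has a fluorine atom on it, and that second ring stands meta to C3. On the right, C3 is bonded to S9, S9 is bonded to C2, and C2 carries the methyl group and a double bond to O4. So O4 and S9 have traded roles at C2: O4-C2 rises to a double bond and C2-S9 drops to a single bond. Notice that C2 is bonded to both O4 and S9 on each side of the arrow. Check this against the labels yourself; we will follow the step by them. The atoms to keep in mind are C2, C3, O4 and S9, and the methyl group and both rings keep their connections as drawn.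

Two conventions come next. The level is B3LYP-D3(BJ)/def2-SVP in the gas phase, the energies are given in electronic energy and a barrier is counted from the minimum at the reactant end of the path, unless something else is named. The bond orders are of Wiberg's kind, in the IAO basis and the charges are IAO charges. The path has a single stage.

Now keep your eye on the two distances from C3, to S9 and to O4: 3% into the stretch of the path in which the bonds change, the electronic energy at B3LYP-D3(BJ)/def2-SVP in the gas phase stands at 16.4 kcal/mol above the minimum at the reactant end of the path; C3-S9 is 2.59 Å long (bond order 0.06), C3-O4 is 1.46 Å long (0.90).

How high is the barrier that C3 has to cross on its way from O4 to S9? The step faces a barrier that comes to 42.0 kcal/mol in electronic energy above the minimum at the reactant end of the path at B3LYP-D3(BJ)/def2-SVP in the gas phase. Beside it stands a barrier that comes to 43.7 kcal/mol in electronic energy above the minimum at the reactant end of the path at ωB97M-V/def2-TZVP//B3LYP-D3(BJ)/def2-SVP in the gas phase.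

Where does the transition state lie? The transition state comes at 49% of the stretch of the path in which the bonds change. And how does that look in terms of bond order? At the transition state the two forming and breaking bonds stand, on average, at 54% of their change in bond order; under 40% counts as early and over 60% as late, so it is central; the per cent of the stretch measures something else, the place on the way.

Return now to C3, with S9 and O4 on either side of it: 49% into the stretch of the path in which the bonds change, the electronic energy at B3LYP-D3(BJ)/def2-SVP in the gas phase stands at 42.0 kcal/mol above the minimum at the reactant end of the path; C3-S9 is 2.30 Å long (bond order 0.53), C3-O4 is 1.87 Å long (0.43).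

Next, the path goes on beyond the point at 49% of that stretch: the energy there is still 52.5 kcal/mol above the minimum at the product end of the path. The step as a whole carries a reaction energy of -10.5 kcal/mol in electronic energy between the minima at the two ends of the path at B3LYP-D3(BJ)/def2-SVP in the gas phase.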